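Look at what sits on the reacting atoms in `COC(=O)[N:7]=[N+:2]=[N-:4].CS(=O)(=O)[C:3](C)=[CH2:9]>>COC(=O)[N:7]1[N:2]=[N:4][CH2:9][C@:3]1(C)S(C)(=O)=O`. N7 carries a carbonyl with a methoxy group on it, and N4 is the bare end of the azide. C3 bears a methyl group and the methylsulfonyl group, while C9 is a plain methylene end. N7-C3 and N4-C9 are the two bonds that form, closing a ring of five atoms. C3-C9 drops to a single bond, and so does N7-N2. As drawn, from left to right, this step is a 1,3-dipolar cycloaddition of an azide to an alkene.

What would you expect from these structures alone? The forecaster reasoned that both partners were electron-deficient, so the orbital match should be mediocre. The forecaster expected the approach of N7 to C3 to cost something and push the barrier up, since C3 would carry both the methyl and the sulfonyl group. For the energy of the step, the forecaster reasoned that two pi bonds traded for two sigma bonds should release energy. It thought that the substituted centre at C3 would give some of that back, and, mistakenly, that the azide should lose its conjugation with the carbonyl, though the lone pair of N7 stays conjugated with that group in the product.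

So how high is the climb? Fix the terms first: energies are given in electronic energy at ωB97M-V/def2-TZVP//B3LYP-D3(BJ)/def2-SVP in the gas phase and a barrier is counted from the separated molecules, unless something else is named. The calculation gives a barrier of 21.5 kcal/mol at ωB97M-V/def2-TZVP//B3LYP-D3(BJ)/def2-SVP in the gas phase, in electronic energy, above the separated molecules. The blind forecast of 23.0 kcal/mol for the barrier in electronic energy above the separated molecules at ωB97M-V/def2-TZVP//B3LYP-D3(BJ)/def2-SVP in the gas phase proved 1.5 kcal/mol too high, which counts as a hit.

What happens when you change the kind of energy? Zero-point energy is the energy of vibration that a molecule keeps even in its lowest state. With that term included you reach a barrier of 22.5 kcal/mol at ωB97M-V/def2-TZVP//B3LYP-D3(BJ)/def2-SVP in the gas phase, in electronic energy with zero-point energy, above the separated molecules. Enthalpy brings a barrier of 22.0 kcal/mol at ωB97M-V/def2-TZVP//B3LYP-D3(BJ)/def2-SVP in the gas phase, in enthalpy, above the separated molecules. Free energy gives a barrier of 35.6 kcal/mol at ωB97M-V/def2-TZVP//B3LYP-D3(BJ)/def2-SVP in the gas phase, in free energy (harmonic, 1 atm), above the separated molecules. Treating the low modes after Grimme gives a barrier of 36.6 kcal/mol at ωB97M-V/def2-TZVP//B3LYP-D3(BJ)/def2-SVP in the gas phase, in free energy (low modes after Grimme, 1 atm), above the separated molecules. The change of standard state gives a barrier of 33.7 kcal/mol at ωB97M-V/def2-TZVP//B3LYP-D3(BJ)/def2-SVP in the gas phase, in free energy (harmonic, 1 M), above the separated molecules. Both changes at once give a barrier of 34.7 kcal/mol at ωB97M-V/def2-TZVP//B3LYP-D3(BJ)/def2-SVP in the gas phase, in free energy (low modes after Grimme, 1 M), above the separated molecules.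

Now keep the geometries and change the level: what happens to the barrier? The barrier in electronic energy above the separated molecules in the gas phase, always with the saddle point and the minima on both sides as optimised at B3LYP-D3(BJ)/def2-SVP, comes to 12.5 kcal/mol at B3LYP-D3(BJ)/def2-SVP, 20.0 kcal/mol at M06-2X/6-311+G(d,p), 18.5 kcal/mol at M06-2X/6-31G(d), 24.3 kcal/mol at M06-2X/def2-TZVP and 21.5 kcal/mol at ωB97M-V/def2-TZVP. Set against the starting level, in electronic energy in the gas phase, the change from B3LYP-D3(BJ)/def2-SVP to M06-2X/6-31G(d)//B3LYP-D3(BJ)/def2-SVP raises the barrier, counted from the separated molecules, by 6.0 kcal/mol. Next, in electronic energy in the gas phase, the change from B3LYP-D3(BJ)/def2-SVP to M06-2X/6-311+G(d,p)//B3LYP-D3(BJ)/def2-SVP raises the barrier, counted from the separated molecules, by 7.5 kcal/mol. Then, in electronic energy in the gas phase, the change from B3LYP-D3(BJ)/def2-SVP to M06-2X/def2-TZVP//B3LYP-D3(BJ)/def2-SVP raises the barrier, counted from the separated molecules, by 11.8 kcal/mol.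

And the solvents? The barrier, counted from the separated molecules, rises by 1.7 kcal/mol on the way from the gas phase into a conductor-like polarizable continuum model of toluene, at B3LYP-D3(BJ)/def2-SVP, in electronic energy. In turn, the barrier, counted from the separated molecules, moves by 0.2 kcal/mol on the way from the gas phase into the SMD (solvation model based on density) continuum model of toluene, at B3LYP-D3(BJ)/def2-SVP, in electronic energy: the two values count as about the same. Then, the barrier, counted from the separated molecules, rises by 3.0 kcal/mol on the way from the gas phase into a conductor-like polarizable continuum model of acetonitrile, at B3LYP-D3(BJ)/def2-SVP, in electronic energy. Finally, the barrier, counted from the separated molecules, moves by 0.8 kcal/mol on the way from the gas phase into the SMD (solvation model based on density) continuum model of acetonitrile, at B3LYP-D3(BJ)/def2-SVP, in electronic energy: the two values count as about the same.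

Where does the step lead? The path ends with a -21.1 kcal/mol reaction energy at B3LYP-D3(BJ)/def2-SVP in the gas phase, in electronic energy, between the minima at the two ends of the path. The calculation also has a -24.5 kcal/mol reaction energy at ωB97M-V/def2-TZVP//B3LYP-D3(BJ)/def2-SVP in the gas phase, in electronic energy, between the minima at the two ends of the path. The separate molecules show a -31.5 kcal/mol reaction energy at ωB97M-V/def2-TZVP//B3LYP-D3(BJ)/def2-SVP in the gas phase, in electronic energy, between the separate, relaxed molecules of the two sides. The blind forecast of -21.0 kcal/mol for the reaction energy in electronic energy between the separate, relaxed molecules of the two sides at ωB97M-V/def2-TZVP//B3LYP-D3(BJ)/def2-SVP in the gas phase proved 10.5 kcal/mol too high.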